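We begin at the reactant end of the path, where every bond still stands as drawn. On the board we write `CCC/[C:6](C)=[S+:2]/[O-:8].OC[C:1]#[CH:5]>>CCC[C@:6]1(C)[S:2][O:8][CH:5]=[C:1]1CO`. As drawn, from left to right, this step is a 1,3-dipolar cycloaddition of a sulfine (a thiocarbonyl oxide) to an alkyne. This sulfine has two forms, and this step starts from the one with the larger group on carbon across from the oxygen; its barrier and reaction energy count from that form alone.

Let us read the left side atom by atom. C6 carries a methyl group and a propyl group, and it is drawn double to S2. S2 carries the positive charge and is joined to O8, which carries the negative charge. So the sulfine offers a chain of three atoms, C6, S2 and O8, with carbon at one end and oxygen at the other. In the alkyne, C1 and C5 are drawn with a triple bond between them. C1 bears the hydroxymethyl group, and C5 bears the terminal hydrogen.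

On the right side we find a ring of five atoms, with the hydroxymethyl group still on C1 and the methyl and propyl groups still on C6. Two bonds form: C6-C1 joins the carbon end of the chain to the alkyne carbon that bears the hydroxymethyl group, and O8-C5 joins the oxygen end to the alkyne carbon that bears the hydrogen. C6-S2 drops to a single bond. C1-C5 is drawn triple on the left and double on the right. In the drawing C6 now has four different neighbours: the methyl group, the propyl group, S2 and C1.

Two conventions for the walk along the path. Unless something else is named, barriers are counted from the complex of the two partners and given in electronic energy, in the gas phase, at B3LYP-D3(BJ)/def2-SVP. By bond order is meant the Wiberg bond order in the IAO basis, by charge the IAO charge.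

We now watch C6 with C1 and O8 with C5, the atoms of the two new bonds. On the computed path, the point at 1% of the stretch of the path in which the bonds change has an electronic energy at B3LYP-D3(BJ)/def2-SVP in the gas phase of 11.9 kcal/mol above the complex of the two partners, with 2.69 Å for C6-C1 (bond order 0.05), 2.45 Å for O8-C5 (0.07).

Where does the transition state lie? The transition state comes at 37% of the stretch of the path in which the bonds change.

How high does it stand? In the calculation the climb comes out as a barrier of 21.8 kcal/mol at B3LYP-D3(BJ)/def2-SVP in the gas phase, in electronic energy, above the complex of the two partners. Beside it stands a barrier of 29.1 kcal/mol at ωB97M-V/def2-TZVP//B3LYP-D3(BJ)/def2-SVP in the gas phase, in electronic energy, above the complex of the two partners.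

How far have the two new bonds come at the transition state? At the transition state the two forming bonds stand, on average, at 31% of their change in bond order; under 40% counts as early and over 60% as late, so it is early; the per cent of the stretch measures something else, the place on the way. The path has a single stage.

We return to C6-C1 and O8-C5: the point at 74% of the stretch of the path in which the bonds change has an electronic energy at B3LYP-D3(BJ)/def2-SVP in the gas phase of 6.1 kcal/mol below the complex of the two partners, with 1.93 Å for C6-C1 (bond order 0.79), 1.61 Å for O8-C5 (0.87).

The path goes on beyond the point at 74% of that stretch: the energy there is still 46.3 kcal/mol above the minimum at the product end of the path. The calculation gives a reaction energy of -52.4 kcal/mol at B3LYP-D3(BJ)/def2-SVP in the gas phase, in electronic energy, between the minima at the two ends of the path. Oxidised sulfur needs a larger basis than def2-SVP. B3LYP-D3(BJ)/def2-SVP puts this step's reaction energy too low: on the same geometries ωB97M-V/def2-TZVP gives -42.9 kcal/mol.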